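`CCC(=O)CC[C:1](C)([CH3:9])[Se@@:4](C)=[O:8]>>CCC(=O)CC[C:1](C)=[CH2:9].C[Se:4][OH:8]`

`C[Se@:4](=[O:8])[C:1](C)(CCC1CC1)[CH3:9]>>C[Se:4][OH:8].C[C:1](CCC1CC1)=[CH2:9]`

Taken from left to right as drawn, the one reaction is a selenoxide syn elimination and so is the other.

The propanoyl member and the cyclopropyl member share the same reacting atoms. On the left-hand side of each stands one molecule, a selenoxide: C1 bears Se4, the methyl carbon C9, a second methyl group and a chain of two methylene groups, while Se4 bears O8 and a methyl group of its own, and H9 is one of the hydrogens on C9. On the right-hand side of each stand two molecules: an alkene and a small selenium compound in which a methyl group, Se4, O8 and H9 are joined in a row. The right-hand side has the new H9-O8 bond. H9-C9 breaks, C1-Se4 breaks, Se4-O8 drops to a single bond, and C9-C1 rises to a double bond. The one changed group stands at the end of the two-methylene chain: the propanoyl member carries there a propanoyl group, attached through its ketone carbonyl carbon, and the cyclopropyl member a three-membered carbon ring. On each side the two methylene groups lie between the changed group and C1, an atom whose bonds change; on the right-hand side the group belongs to the alkene.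

The level B3LYP-D3(BJ)/def2-SVP and the gas phase are common to the four reaction energies; for both members the reaction energy is taken between the separate, relaxed molecules of the two sides, right-hand side less left-hand side; the structures of reactants and products were optimised once, at B3LYP-D3(BJ)/def2-SVP, and their harmonic frequencies come from that level too; reaction energies are ranked with their signs, the more negative being the lower, and not ranked at 1.0 kcal/mol or less apart; in the zero-point-corrected energy each molecule's electronic energy is raised by the zero-point energy of its harmonic vibrations. The reaction energies in electronic energy are 7.5 kcal/mol (the propanoyl member) and 3.4 kcal/mol (the cyclopropyl member); the cyclopropyl member's reaction energy is the lower of the two, by 4.1 kcal/mol. The propanoyl member's reaction energy in the zero-point-corrected energy amounts to 5.4 kcal/mol, the cyclopropyl member's to 1.6 kcal/mol; the two differ by 3.8 kcal/mol, with the cyclopropyl member the lower. The cyclopropyl member's reaction energy less the propanoyl member's equals the energy of an exchange on paper, in which the cyclopropyl member's reaction runs forwards and the propanoyl member's backwards. As the kind of energy changes, the propanoyl member's reaction energy shifts by -2.1 kcal/mol, the cyclopropyl member's by -1.8 kcal/mol; the difference between the two changes by 0.3 kcal/mol, from -4.1 kcal/mol to -3.8 kcal/mol. From 61 reactions of this class 56 pairs were formed and counted: the median sizes are 2.3 kcal/mol for the shift of a reaction energy and 0.2 kcal/mol for the change of a difference; in eight pairs out of ten the change stays at 0.3 kcal/mol or less; a lower member is named in electronic energy in 41 pairs; in the zero-point-corrected energy that member stays lower in 41, gives way in none, and the call is too close in none; that count includes this pair. If the pair is a new one of this class, take the difference as it stands in electronic energy and use that value in the zero-point-corrected energy: eight pairs out of ten stay within 0.3 kcal/mol; of the 41 ranked pairs the ranking survives in 41; one reaction energy alone shifts by 2.3 kcal/mol in the median, at least double the 0.2 kcal/mol of a difference; the counts compare one setting with the other and give no verdict on the harmonic treatment. This pair: a change of 0.3 kcal/mol in the difference, within the 0.3 kcal/mol that covers eight pairs in ten; the ranking is the same both times: the cyclopropyl member lies lower in electronic energy and in the zero-point-corrected energy.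

How often such an estimate holds was counted on some computed cases of the class; for further cases it may hold less often.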